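The question asks, for the step `CCC/[N:2]=[C:8](C)/[CH:9]=[C:3](/C)[O:4][C:6](C)=O>>CCC[N:2](/[C:8](C)=[CH:9]\[C:3](C)=[O:4])[C:6](C)=O`, how high the barrier is, how long the two bonds to C6 are at the transition state, and what kind of transition state it is.

The forecaster's first thought on seeing the structures was that the lone pair of the imine nitrogen N2 would attack the ester carbonyl carbon C6. As drawn, the reactant has N2 double-bonded to C8 and carrying a propyl group. C8 bears a methyl group and is joined to C9, which carries one hydrogen and a double bond to C3. C3 bears a methyl group and O4, and O4 links C3 to C6, the carbonyl carbon of an acetyl group. In the product that acetyl group stands on N2, and O4 is a carbonyl oxygen on C3. N2-C6 forms and O4-C6 breaks. C8-C9 rises to a double bond and C3-O4 rises to a double bond. N2-C8 drops to a single bond and C9-C3 drops to a single bond.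

As drawn, from left to right, this step is a 1,5-shift of an acyl group from oxygen to nitrogen.

The forecaster reasoned that a neutral imine nitrogen would be only a moderate nucleophile. It expected C6 to pass through a roughly tetrahedral geometry with both partial bonds present. It reasoned that no catalyst or charge would assist the attack, and that nothing around the molecule would stabilize a polarized transition state. The forecaster judged the height of the barrier from these points.

Turning to the lengths, the forecaster reasoned that an amide and a ketone should be more stable than an imine and an enol ester. It thought this downhill character should pull the saddle point toward the reactant side. It pictured a fairly symmetric arrangement at C6 with N2-C6 somewhat longer than O4-C6. It guessed a length for each of the two bonds. It concluded that the position of the transition state should be central.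

Now the calculation. For the energies below, the level is ωB97M-V/def2-TZVP//B3LYP-D3(BJ)/def2-SVP in the gas phase and the energies are given in electronic energy with zero-point energy, unless something else is named; a barrier is counted from the reactant at its lowest located minimum. The step as a whole comes to a -8.9 kcal/mol reaction energy in electronic energy with zero-point energy between the separate, relaxed molecules of the two sides at ωB97M-V/def2-TZVP//B3LYP-D3(BJ)/def2-SVP in the gas phase.

The height of the barrier is the next question. With the saddle point and the minima on both sides kept as optimised at B3LYP-D3(BJ)/def2-SVP, the barrier in electronic energy with zero-point energy above the reactant at its lowest located minimum in the gas phase comes to 6.7 kcal/mol at B3LYP-D3(BJ)/def2-SVP, 8.0 kcal/mol at B3LYP/6-31G(d), 5.0 kcal/mol at PBE0-D3(BJ)/def2-SVP, 7.5 kcal/mol at ωB97X-D/def2-SVP and 8.5 kcal/mol at ωB97M-V/def2-TZVP. The blind forecast of 27.0 kcal/mol for the barrier in electronic energy with zero-point energy above the reactant at its lowest located minimum at ωB97M-V/def2-TZVP//B3LYP-D3(BJ)/def2-SVP in the gas phase lies 18.5 kcal/mol over the calculated value.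

The geometry comes next, beginning with the bond that forms. The path of the step runs to N2-C6 measuring 1.38 Å at the product end of the path. The optimised saddle point has N2-C6 measuring 1.87 Å at the transition state. The forecast of 1.98 Å for N2-C6 is 0.11 Å longer than the calculated value and counts as a hit.

The bond that breaks comes second. The path opens with O4-C6 measuring 1.38 Å at the reactant end of the path. The saddle point itself has O4-C6 measuring 1.52 Å at the transition state. The forecast of 1.78 Å for O4-C6 is 0.26 Å longer than the calculated value.

How far have the bonds come at that point? By bond order is meant the Wiberg bond order in the IAO basis, by charge the IAO charge, at B3LYP-D3(BJ)/def2-SVP. For the two bonds at C6, the calculation has N2-C6 with a bond order of 0.45 at the transition state and O4-C6 with a bond order of 0.72. Next along the chain stand C8-C9 with a bond order of 1.20 and C3-O4 with a bond order of 1.20. The remaining two bonds of the chain come as N2-C8 with a bond order of 1.62 and C9-C3 with a bond order of 1.54.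

The charges on the three atoms around the moving group belong here as well. The nitrogen comes as N2 with a charge of -0.31 e at the reactant end of the path and N2 with a charge of -0.21 e at the transition state. The carbon in transit comes as C6 with a charge of 0.54 e at the reactant end of the path and C6 with a charge of 0.51 e at the transition state. The oxygen comes as O4 with a charge of -0.33 e at the reactant end of the path and O4 with a charge of -0.36 e at the transition state.

Progress along the path remains. N2-C6 stands at 37% of its change in bond order. O4-C6 stands at 27% of its change in bond order. The two forming and breaking bonds have made 32% of their change in bond order on average. The blind forecast that the transition state would be central does not hold: this is an early transition state.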